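Read from the left of `O=[C:6]([CH:9]=[N+:3]=[N-:4])[CH2:5]C1OCCO1>>[N:4]#[N:3].O=[C:6]=[CH:9][CH2:5]C1OCCO1`, the carbonyl carbon C6 bears the ketone oxygen, the diazo carbon C9 and the methylene carbon C5. As drawn, from left to right, this step is a Wolff rearrangement. C9 carries one hydrogen and the two-nitrogen chain N3-N4, drawn with a positive formal charge on N3 and a negative formal charge on N4. C5 carries two hydrogens and is joined to the carbon between the two oxygen atoms of a five-membered cyclic acetal ring. Two bonds break, C9-N3 and C5-C6, and one bond forms, C5-C9. N3 and N4 depart as dinitrogen, in which N3-N4 is drawn as a triple bond, against the double bond drawn in the reactant. The other product is a ketene, and neither product carries a formal charge. In the ketene, C6-C9 is a new double bond, C6 has the oxygen and C9 as its only neighbours, and C9 bears C5 in place of N3. Geometries from B3LYP-D3(BJ)/def2-SVP; on them electronic energies in the gas phase, barriers from the reactant at its lowest located minimum. The barrier of this step: 43.0 kcal/mol at B3LYP/def2-SVP; 44.4 kcal/mol at B3LYP-D3(BJ)/def2-SVP; the move, +1.4 kcal/mol. The 107 steps of its class computed alike show 0.0 kcal/mol in the median for that change, eight of ten between -0.8 kcal/mol and +0.7 kcal/mol: this step lies over the upper end of that span. A small median move, 0.0 kcal/mol: the allowance is what to mind; the barrier at B3LYP-D3(BJ)/def2-SVP of a next step computed alike is estimated by its barrier at B3LYP/def2-SVP with the class's median added, give or take 0.8 kcal/mol: it held in eight of ten or more of these steps. Taken as it is, this step's barrier at B3LYP/def2-SVP misses the one at B3LYP-D3(BJ)/def2-SVP by 1.4 kcal/mol; the sum with the median, 43.0 kcal/mol, is 1.4 kcal/mol off, outside the allowance. This step is one of the 107 steps counted. On the same geometries the more reliable ωB97M-V/def2-TZVP gives this step a barrier of 32.4 kcal/mol.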